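`C[CH2:1][C:8](=O)[N:4]=[N+:7]=[N-:9]>>C[CH2:1][N:4]=[C:8]=O.[N:7]#[N:9]`

`CC(C)[CH2:1][C:8](=O)[N:4]=[N+:7]=[N-:9]>>CC(C)[CH2:1][N:4]=[C:8]=O.[N:7]#[N:9]`

Each of the two reactions drawn here, read from left to right, is a Curtius rearrangement.

The single change between the two structures is the group on the carbonyl carbon C8: an ethyl group in the ethyl member, an isobutyl group in the isobutyl member. Each reactant is an acyl azide, in which C8 also carries a doubly bonded oxygen and the azide chain of N4, N7 and N9. In both reactions C1-C8 breaks, C1-N4 forms and N4-N7 breaks, while C8-N4 rises to a double bond and N7-N9 to a triple bond. The changed group therefore stands on an atom that loses a bond, and it is attached through the methylene carbon C1, itself a reacting atom. The two groups differ further off, on the carbon beyond C1: a methyl carbon in the ethyl member, a carbon bearing two methyl groups in the isobutyl member. The products are ethyl isocyanate or isobutyl isocyanate, with N4 bonded to C1 and C8, and dinitrogen, formed from N7 and N9.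

Gaps of 1.0 kcal/mol or less are left uncalled; each structure is the one optimised in the gas phase, with the solvent model added by a single-point calculation; all barriers here are electronic energies from one level, B3LYP-D3(BJ)/def2-SVP; the two barriers have the same kind of zero: the reactant at its lowest located minimum.

The barriers in the gas phase are 36.4 kcal/mol for the ethyl member and 35.5 kcal/mol for the isobutyl member: the two lie 0.9 kcal/mol apart, too close to call.

In a conductor-like polarizable continuum model of acetonitrile the calculation gives 35.2 kcal/mol for the ethyl member and 34.1 kcal/mol for the isobutyl member: the two lie 1.1 kcal/mol apart, and the isobutyl member has the lower barrier.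

With the change of medium the ethyl member's barrier moves by -1.2 kcal/mol and the isobutyl member's by -1.4 kcal/mol: the gap (the isobutyl member's barrier less the ethyl member's) goes from -0.9 kcal/mol to -1.1 kcal/mol and so moves by 0.2 kcal/mol.

With 238 pairs of 183 reactions of this class counted, a barrier's move has a median size of 1.4 kcal/mol, a gap's move one of 0.3 kcal/mol, and eight of ten gaps move by no more than 0.7 kcal/mol; taken over the 100 pairs whose gap is called in the gas phase: the same order in the conductor-like model of acetonitrile in 85, the other order in none, too close to call in 15; this pair is one of those counted.

When a further pair of the class is taken up, what the gap is in the gas phase serves as the estimate in the conductor-like model of acetonitrile, and eight of ten stay within 0.7 kcal/mol of that; the barriers themselves move at least twice as far: 1.4 kcal/mol in the median against 0.3 kcal/mol; none of these numbers says how accurate the continuum model is.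

With 0.2 kcal/mol, the move of this pair's gap lies within the allowance of 0.7 kcal/mol; the order of the two is too close to call in the gas phase and called in the conductor-like model of acetonitrile, with the isobutyl member the lower.

How often such an estimate holds was counted on some computed cases of the class; for further cases it may hold less often.

B3LYP-D3(BJ)/def2-SVP puts the gas-phase barriers too high: on the same geometries ωB97M-V/def2-TZVP gives 27.8 kcal/mol for the ethyl member and 26.9 kcal/mol for the isobutyl member.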